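`FC(F)[C@H:9]([O:8][CH:2]=[CH2:6])[CH:4]=[CH2:1]`

A: Start with the ring of atoms in which the bonds change: C1, C4, C9, O8, C2 and C6. In the reactant `FC(F)[C@H:9]([O:8][CH:2]=[CH2:6])[CH:4]=[CH2:1]` five links of that chain are already drawn, running from C1 through C4, C9, O8 and C2 to C6. The two ends, C6 and C1, are both terminal methylene carbons.

B: And C9 carries the difluoromethyl group as well as the oxygen. What changes?

A: C6-C1 forms. O8-C9 breaks. C2-O8 rises to a double bond, and C9-C4 rises to a double bond. C6-C2 drops to a single bond, and C4-C1 drops to a single bond. That leaves the aldehyde `FC(F)/[CH:9]=[CH:4]/[CH2:1][CH2:6][CH:2]=[O:8]`, with the difluoromethyl group now on an alkene carbon.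

B: One bond made, one bond lost, four that change order. What shape does the saddle point take?

A: In the optimised saddle point the six reacting atoms form a ring, and its shape is a boat.

B: Then the questions are how high the barrier is, and how the number differs once other levels are applied to the same optimised structures. Conventions before any energy, please.

A: Here they are: unless something else is named, an energy here is an electronic energy at B3LYP-D3(BJ)/def2-SVP in the gas phase, and a barrier is counted from the reactant at its lowest located minimum. For the climb to the boat the calculation finds a barrier of 29.7 kcal/mol in electronic energy above the reactant at its lowest located minimum at B3LYP-D3(BJ)/def2-SVP in the gas phase.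

B: And the other side of the step?

A: The aldehyde comes out with a reaction energy in electronic energy between the separate, relaxed molecules of the two sides at B3LYP-D3(BJ)/def2-SVP in the gas phase that comes to -19.1 kcal/mol.

B: Now the single points. Begin with the level whose name is nearest.

A: There the result is a barrier of 31.2 kcal/mol in electronic energy above the reactant at its lowest located minimum at B3LYP/def2-SVP//B3LYP-D3(BJ)/def2-SVP in the gas phase. Set against the geometry's own level, in electronic energy in the gas phase, the change from B3LYP-D3(BJ)/def2-SVP to B3LYP/def2-SVP//B3LYP-D3(BJ)/def2-SVP raises the barrier, counted from the reactant at its lowest located minimum, by 1.5 kcal/mol. The step as a whole has a reaction energy in electronic energy between the separate, relaxed molecules of the two sides at B3LYP/def2-SVP//B3LYP-D3(BJ)/def2-SVP in the gas phase that comes to -19.9 kcal/mol.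

B: Next, another functional name with the same basis set name.

A: This level yields a barrier of 33.1 kcal/mol in electronic energy above the reactant at its lowest located minimum at PBE0-D3(BJ)/def2-SVP//B3LYP-D3(BJ)/def2-SVP in the gas phase. As for the shift, in electronic energy in the gas phase, the change from B3LYP-D3(BJ)/def2-SVP to PBE0-D3(BJ)/def2-SVP//B3LYP-D3(BJ)/def2-SVP raises the barrier, counted from the reactant at its lowest located minimum, by 3.3 kcal/mol. It also gives a reaction energy in electronic energy between the separate, relaxed molecules of the two sides at PBE0-D3(BJ)/def2-SVP//B3LYP-D3(BJ)/def2-SVP in the gas phase that comes to -20.5 kcal/mol.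

B: That leaves the level that differs in both parts of its name. What does it give for the reaction energy, and what for the barrier?

A: For the aldehyde against the ether, it returns a reaction energy in electronic energy between the separate, relaxed molecules of the two sides at M06-2X/def2-TZVP//B3LYP-D3(BJ)/def2-SVP in the gas phase that comes to -17.0 kcal/mol. On the same geometries, the step has a barrier of 37.8 kcal/mol in electronic energy above the reactant at its lowest located minimum at M06-2X/def2-TZVP//B3LYP-D3(BJ)/def2-SVP in the gas phase.

B: And the shift against the level of the geometry?

A: For this last level, in electronic energy in the gas phase, the change from B3LYP-D3(BJ)/def2-SVP to M06-2X/def2-TZVP//B3LYP-D3(BJ)/def2-SVP raises the barrier, counted from the reactant at its lowest located minimum, by 8.1 kcal/mol.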